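Start with what you can read off the drawing: `CC(=O)N(C)[C:4]1=[CH:1][N:2](C)[C:9](=[O:7])[C:5]1=O>>CC(=O)N(C)[C:4](/[CH:1]=[N:2]/C)=[C:5]=O.[C-:9]#[O+:7]`. Look at the groups around the ring. N2 carries a methyl group, C9 and C5 each carry a carbonyl oxygen, and C4 carries a nitrogen with a methyl group and an acetyl group. C1 bears a single hydrogen. The reactant is a five-membered ring. Going round it, you meet C4, C1, N2, C9 and C5.

The step drawn here, read from left to right, is a loss of carbon monoxide from a pyrrole-2,3-dione to an imidoylketene.

Which bonds must go? N2-C9 breaks and C9-C5 breaks, so C9 leaves with O7 as carbon monoxide. In the same step C4-C1 drops to a single bond, N2-C1 rises to a double bond, C5-C4 rises to a double bond and C9-O7 rises to a triple bond.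

What might you expect from these structures alone? The forecaster reasoned that C9-C5 would be the weak bond, since it joined two carbonyl carbons. The forecaster expected the amide bond N2-C9 to resist stretching until the carbonyl fragment had begun to detach. So C9-C5 should change before N2-C9. The forecaster pictured a path in two stages, with N2-C9 rupturing in a second phase beyond the saddle. The forecaster judged that the transition state would be late, since much bond stretching would be needed before the imine and the ketene could form. Loss of carbon monoxide from this ring should be costly. The forecaster thought the weak dicarbonyl bond and the donor-rich remnant would lower that cost somewhat.

Now to the calculation: here the level is B3LYP-D3(BJ)/def2-SVP in the gas phase, energies are told in electronic energy and a barrier is measured from the minimum at the reactant end of the path, save where something else is named. Bond orders are Wiberg bond orders in the IAO basis and charges are IAO charges.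

Keep your eye on the bonds that C9 must lose, N2-C9 and C9-C5. 1% into the stretch of the path in which the bonds change, the electronic energy at B3LYP-D3(BJ)/def2-SVP in the gas phase stands at 7.4 kcal/mol above the minimum at the reactant end of the path; N2-C9 is 1.43 Å long (bond order 1.06), C9-C5 is 1.66 Å long (0.81).

Where does the transition state lie? The transition state lies at 58% of the stretch of the path in which the bonds change.

Do N2-C9 and C9-C5 change together or one after the other? N2-C9 has made half of its change by 35% of that stretch, and C9-C5 has made half of its change by 46% of that stretch. The blind forecast that C9-C5 would change before N2-C9 along the path is one that these numbers lean against: they put N2-C9 ahead, though not by enough on every measure for a firm call.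

How far have the bond changes come at the saddle? The blind forecast that the transition state would be late holds: judged by how far the bond changes have come at the transition state, 73% on average (under 40% early, over 60% late), the transition state is late; the per cent of the stretch says where it lies on the way, which is another measure.

The blind forecast that the path would run in two stages does not hold: the path runs in one stage.

How high is the climb? The calculation reports a barrier that comes to 41.9 kcal/mol in electronic energy above the minimum at the reactant end of the path at ωB97M-V/def2-TZVP//B3LYP-D3(BJ)/def2-SVP in the gas phase. The path itself has a barrier that comes to 43.8 kcal/mol in electronic energy above the minimum at the reactant end of the path at B3LYP-D3(BJ)/def2-SVP in the gas phase. The blind forecast of 42.0 kcal/mol for the barrier in electronic energy above the minimum at the reactant end of the path at B3LYP-D3(BJ)/def2-SVP in the gas phase was 1.8 kcal/mol too low, which counts as a hit.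

Look once more at N2-C9 and C9-C5. 100% into the stretch of the path in which the bonds change, the electronic energy at B3LYP-D3(BJ)/def2-SVP in the gas phase stands at 40.5 kcal/mol above the minimum at the reactant end of the path; N2-C9 is 2.59 Å long (bond order 0.09), C9-C5 is 2.75 Å long (0.04). At 100% of that stretch the path is not yet at its end: the energy there lies 4.1 kcal/mol above the minimum at the product end of the path. The step carries a 36.4 kcal/mol reaction energy in electronic energy between the minima at the two ends of the path at B3LYP-D3(BJ)/def2-SVP in the gas phase. On the same geometries the more reliable ωB97M-V/def2-TZVP gives this step a reaction energy of +27.8 kcal/mol.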